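Which bonds have to be broken and which made in `C[C@@H:5]1[C:3](=[O:7])[CH2:6][CH:1]=[C:9]1c1ccc(Br)cc1>>C/[CH:5]=[C:9](\c1ccc(Br)cc1)[CH:1]=[CH2:6].[C-:3]#[O+:7]`? Two bonds break, C5-C3 and C6-C3, and both belong to the carbonyl carbon C3. The ketone `C[C@@H:5]1[C:3](=[O:7])[CH2:6][CH:1]=[C:9]1c1ccc(Br)cc1` is a five-membered ring of C3, C5, C9, C1 and C6: C5 bears the methyl group, C9 bears the bromophenyl group, and C6 is a methylene group. Once C3 has left with O7, the ring is open. C5-C9 rises to a double bond and C1-C6 rises to a double bond. C9-C1 drops to a single bond, and C3-O7 rises to a triple bond. On the right of the arrow stand the diene `C=C/C(=C/C)c1ccc(Br)cc1` and carbon monoxide, `[C-]#[O+]`.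

The step drawn here, read from left to right, is a cheletropic loss of carbon monoxide from a cyclic ketone to a diene.

The drawing gives no height for the saddle point between these two sides, and no measure of how that height depends on the level chosen. Both have to be asked of the calculation. The saddle point and the minima on both sides were optimised at B3LYP-D3(BJ)/def2-SVP, and each further level here is a single point on those geometries. One convention comes now: barriers are counted from the reactant at its lowest located minimum; unless something else is named they are given in electronic energy, in the gas phase, at B3LYP-D3(BJ)/def2-SVP.

How high is the saddle point at the level of the geometry? The calculation gives a 53.6 kcal/mol barrier in electronic energy above the reactant at its lowest located minimum at B3LYP-D3(BJ)/def2-SVP in the gas phase. What lies between the two sides? The step carries a reaction energy of 30.5 kcal/mol in electronic energy between the separate, relaxed molecules of the two sides at B3LYP-D3(BJ)/def2-SVP in the gas phase.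

What has to be known next is what other levels make of these same geometries. What does M06-2X/def2-TZVP say of the saddle point? On those geometries the saddle point carries a 53.5 kcal/mol barrier in electronic energy above the reactant at its lowest located minimum at M06-2X/def2-TZVP//B3LYP-D3(BJ)/def2-SVP in the gas phase. And the two sides? On the same geometries they come to a reaction energy of 24.0 kcal/mol in electronic energy between the separate, relaxed molecules of the two sides at M06-2X/def2-TZVP//B3LYP-D3(BJ)/def2-SVP in the gas phase. How far does this barrier stand from the one at the level of the geometry? In electronic energy in the gas phase, the change from B3LYP-D3(BJ)/def2-SVP to M06-2X/def2-TZVP//B3LYP-D3(BJ)/def2-SVP moves the barrier, counted from the reactant at its lowest located minimum, by 0.1 kcal/mol, which counts as about the same.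

The same questions go to PBE0-D3(BJ)/def2-TZVP. On the same geometries the saddle point carries a 56.6 kcal/mol barrier in electronic energy above the reactant at its lowest located minimum at PBE0-D3(BJ)/def2-TZVP//B3LYP-D3(BJ)/def2-SVP in the gas phase. The two sides come to a reaction energy of 34.8 kcal/mol in electronic energy between the separate, relaxed molecules of the two sides at PBE0-D3(BJ)/def2-TZVP//B3LYP-D3(BJ)/def2-SVP in the gas phase. And the distance from the level of the geometry? In electronic energy in the gas phase, the change from B3LYP-D3(BJ)/def2-SVP to PBE0-D3(BJ)/def2-TZVP//B3LYP-D3(BJ)/def2-SVP raises the barrier, counted from the reactant at its lowest located minimum, by 3.0 kcal/mol.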